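`Cc1ccc([SiH2:8][C:3](C)=[O:2])cc1`

Si8 carries two hydrogens and a para-tolyl ring, and C3, the carbonyl carbon bound to it, carries a methyl group. The step as drawn is `Cc1ccc([SiH2:8][C:3](C)=[O:2])cc1>>Cc1ccc([SiH2:8][O:2][C:3]C)cc1`. As drawn, from left to right, this step is a 1,2-shift of silicon from carbon to oxygen in an acylsilane. The molecule on the left, `C[C:3](=[O:2])[SiH2:8]c1ccc(C)cc1`, has its acetyl group joined through C3 directly to silicon, with O2 attached to C3 by a double bond and to no other atom. The molecule on the right, `C[C:3][O:2][SiH2:8]c1ccc(C)cc1`, is an isomer of it, with oxygen standing between silicon and carbon. One molecule stands on each side, and every atom on the left appears again on the right. Si8 is bonded to C3 on the left and to O2 on the right, and these two atoms are neighbours on both sides of the arrow. Si8-O2 is the new bond on the product side. Si8-C3 is gone from that side. C3-O2 drops to a single bond. C3 on the product side has two bonds and no hydrogen, and it stands there as an uncharged carbene centre. Neither side of the drawing carries a formal charge on any atom. A reaction energy here is the product side's energy less the reactant side's, taken between the reactant and the product, each at its lowest located minimum; the level is B3LYP-D3(BJ)/def2-SVP in the gas phase, for geometries and harmonic frequencies too; throughout this class one molecule becomes another. The correction of this step is -0.6 kcal/mol: its reaction energy is 32.6 kcal/mol in electronic energy and 32.0 kcal/mol with zero-point energy. Every vibration keeps some energy even at absolute zero, its zero-point energy; as many molecules leave as entered, and what changes is how stiff the vibrations are. Across all classes, over 14,077 computed steps in which one molecule becomes another (none larger than 26 non-hydrogen atoms), the middle one of the corrections is 0.0 kcal/mol; four in five stay between -0.9 kcal/mol and +1.8 kcal/mol; where no class is known, nothing is added to the electronic reaction energy; keep a margin of 1.8 kcal/mol. Narrowed to this class (105 counted steps) the median correction is -0.7 kcal/mol and four in five fall between -0.9 kcal/mol and -0.3 kcal/mol; the step told here stands inside that range. On a further step of the class the estimate of the reaction energy with zero-point energy is its electronic reaction energy less 0.7 kcal/mol, give or take 0.4 kcal/mol, as far as that range reaches from the median; a margin here is on the correction alone, not on the reaction energy's own accuracy. On this step the coarser rule adds nothing: 32.6 kcal/mol against 32.0 kcal/mol computed, 0.6 kcal/mol apart, inside the coarser rule's margin of 1.8 kcal/mol. With the class's median instead, 32.6 kcal/mol less 0.7 kcal/mol makes 31.9 kcal/mol, 0.1 kcal/mol away from the computed 32.0 kcal/mol, inside the class's margin of 0.4 kcal/mol; on this step the class's rule is the closer of the two.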